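`CO[C:11]1=[C:3](C)[C@H:8]2[C:5](C(F)(F)F)=[CH:9][C@@H:10]1[C:4](=O)[O:7]2`

One group separates the two reactions: the substituent on C5 is trifluoromethyl in `CO[C:11]1=[C:3](C)[C@H:8]2[C:5](C(F)(F)F)=[CH:9][C@@H:10]1[C:4](=O)[O:7]2` and methoxy in `CO[C:5]1=[CH:9][C@@H:10]2[C:4](=O)[O:7][C@H:8]1[C:3](C)=[C:11]2OC`. Everything else is common to the two bicyclic lactones. Each has a six-membered carbon ring with two drawn double bonds, C9-C5 and C11-C3, a methyl group on C3 and a methoxy group on C11. A bridge of two atoms, the carbonyl carbon C4 and the ring oxygen O7, spans the ring from C10 to C8. The trifluoromethyl member reacts as drawn in `CO[C:11]1=[C:3](C)[C@H:8]2[C:5](C(F)(F)F)=[CH:9][C@@H:10]1[C:4](=O)[O:7]2>>O=[C:4]=[O:7].CO[c:11]1[cH:10][cH:9][c:5](C(F)(F)F)[cH:8][c:3]1C`, and the methoxy member loses the same bridge. C10-C4 and C8-O7 break in the same step, carbon dioxide leaves, and the carbon ring remains as a substituted benzene ring.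

No bond drawn to C5 breaks. C5 is bonded to C8, one of the two carbons that lose a bond to the bridge. The other one, C10, lies beyond C9. The varied group therefore stands next to a reacting atom. What does the exchange of this group do to the barrier? How long is each breaking bond at the transition state, and how evenly do the two bonds change? What follows is electronic energy at ωB97M-V/def2-TZVP on geometries from B3LYP-D3(BJ)/def2-SVP in the gas phase wherever nothing else is named, with each barrier counted from the reactant at its lowest located minimum. Between the two reactions, from the trifluoromethyl member to the methoxy member the barrier in electronic energy above the reactant at its lowest located minimum at ωB97M-V/def2-TZVP//B3LYP-D3(BJ)/def2-SVP in the gas phase goes up by 1.2 kcal/mol, from 15.9 kcal/mol to 17.1 kcal/mol.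

Now the two transition states. By bond order is meant the Wiberg bond order in the IAO basis, at B3LYP-D3(BJ)/def2-SVP. C8-O7 starts at the neighbour of C5, and it is the bond to ask about next. The trifluoromethyl member shows C8-O7 measuring 1.91 Å at the transition state of the trifluoromethyl member, and the methoxy member shows C8-O7 measuring 1.94 Å at the transition state of the methoxy member. Then comes C10-C4: the two members are about the same in the C10-C4 distance and the mean share of their change in bond order that the two breaking bonds have made, all at the transition state. Which of the two breaking bonds has come further within each member? C8-O7 is further along than C10-C4 at the transition state of the trifluoromethyl member, and C8-O7 is further along than C10-C4 at the transition state of the methoxy member. Where on the path do these structures stand? The transition state is early in both members. How evenly do the two bonds change? The synchronicity at the transition state of the trifluoromethyl member, 0.62, is larger than that at the transition state of the methoxy member, 0.56. And where does the step end? The reaction energy in electronic energy between the separate, relaxed molecules of the two sides at ωB97M-V/def2-TZVP//B3LYP-D3(BJ)/def2-SVP in the gas phase for the trifluoromethyl member, -47.0 kcal/mol, is lower than that for the methoxy member, -42.2 kcal/mol. A second pair of barrier values stands beside the first: the barrier in electronic energy above the reactant at its lowest located minimum at B3LYP-D3(BJ)/def2-SVP in the gas phase for the trifluoromethyl member, 11.7 kcal/mol, and that for the methoxy member, 12.6 kcal/mol, are about the same.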